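`[CH:2]#[N+:1][NH-:9].C[C:6](c1c(F)c(F)c(F)c(F)c1F)=[O:4]`

Five atoms, C2, N1, N9, C6 and O4, make up the ring in which the bonds change in this step: `[CH:2]#[N+:1][NH-:9].C[C:6](c1c(F)c(F)c(F)c(F)c1F)=[O:4]>>C[C@@:6]1(c2c(F)c(F)c(F)c(F)c2F)[NH:9][N:1]=[CH:2][O:4]1`. As drawn, from left to right, this step is a 1,3-dipolar cycloaddition of a nitrile imine to a carbonyl group. In `[CH:2]#[N+:1][NH-:9]`, the carbon C2 is triply bonded to N1, which carries a formal positive charge, while N9 carries a formal negative charge and one hydrogen. In `C[C:6](=[O:4])c1c(F)c(F)c(F)c(F)c1F`, the carbonyl carbon C6 bears a methyl group and a pentafluorophenyl ring. Two bonds form, C2-O4 and N9-C6, and O4-C6 drops to a single bond. C2-N1 is drawn triple in the reactant and double in the product.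

How high is the saddle point of this step? And which number deserves the name "the barrier", once a kind of energy and a starting point for the count have been chosen? Every number below rests on one convention: unless the sentence names something else, read every energy as electronic energy at ωB97M-V/def2-TZVP on geometries from B3LYP-D3(BJ)/def2-SVP in the gas phase and every barrier as measured from the separated molecules. Starting from the bare electronic energy, the step has a 6.6 kcal/mol barrier at ωB97M-V/def2-TZVP//B3LYP-D3(BJ)/def2-SVP in the gas phase, in electronic energy, above the separated molecules.

Zero-point energy is the energy of vibration that a molecule retains even in its lowest vibrational state. The next rung of the ladder is an 8.1 kcal/mol barrier at ωB97M-V/def2-TZVP//B3LYP-D3(BJ)/def2-SVP in the gas phase, in electronic energy with zero-point energy, above the separated molecules. Then comes a 7.3 kcal/mol barrier at ωB97M-V/def2-TZVP//B3LYP-D3(BJ)/def2-SVP in the gas phase, in enthalpy, above the separated molecules. The ladder continues with a 20.8 kcal/mol barrier at ωB97M-V/def2-TZVP//B3LYP-D3(BJ)/def2-SVP in the gas phase, in free energy (harmonic, 1 atm), above the separated molecules. The treatment of the low modes is the next setting, and the calculation arrives at a 20.9 kcal/mol barrier at ωB97M-V/def2-TZVP//B3LYP-D3(BJ)/def2-SVP in the gas phase, in free energy (low modes after Grimme, 1 atm), above the separated molecules. The standard state is the last setting on the ladder. With the harmonic treatment, the step has an 18.9 kcal/mol barrier at ωB97M-V/def2-TZVP//B3LYP-D3(BJ)/def2-SVP in the gas phase, in free energy (harmonic, 1 M), above the separated molecules. With the low modes after Grimme, the figure is a 19.0 kcal/mol barrier at ωB97M-V/def2-TZVP//B3LYP-D3(BJ)/def2-SVP in the gas phase, in free energy (low modes after Grimme, 1 M), above the separated molecules.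

From where is the barrier counted? The two partners also form a complex, and the minimum at the reactant end of the path offers a second starting point. From that minimum, the step has a 13.8 kcal/mol barrier at ωB97M-V/def2-TZVP//B3LYP-D3(BJ)/def2-SVP in the gas phase, in electronic energy, above the complex of the two partners. Its free-energy counterpart is a 16.3 kcal/mol barrier at ωB97M-V/def2-TZVP//B3LYP-D3(BJ)/def2-SVP in the gas phase, in free energy (low modes after Grimme, 1 M), above the complex of the two partners. The distance between the two zeros has a value of its own. Counted from the complex of the two partners the barrier in electronic energy at B3LYP-D3(BJ)/def2-SVP in the gas phase is 8.6 kcal/mol higher than counted from the separated molecules. One caution: in a basis of this size each partner borrows the other's basis functions once the two are close, which lowers the complex and the transition state by a few kcal/mol against the separated molecules (basis-set superposition).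

Where does the step lead? It leads to the closed ring of `C[C@@:6]1(c2c(F)c(F)c(F)c(F)c2F)[NH:9][N:1]=[CH:2][O:4]1`, which holds C2-O4 and N9-C6 as new bonds. The path shows a reaction energy of -38.2 kcal/mol at B3LYP-D3(BJ)/def2-SVP in the gas phase, in electronic energy, between the minima at the two ends of the path. The step has a reaction energy of -46.4 kcal/mol at ωB97M-V/def2-TZVP//B3LYP-D3(BJ)/def2-SVP in the gas phase, in electronic energy, between the minima at the two ends of the path.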